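The bonds at stake can be read from `CS[Si:5]SC.C1CC1[SiH3:7]>>CS[SiH:5](SC)[SiH2:7]C1CC1`: Si5-Si7 forms, Si5-H7 forms, and Si7-H7 breaks. The step drawn here, read from left to right, is an insertion of a silylene into the Si-H bond of a hydrosilane. The silylene in this step bears two groups bonded through sulfur on its silicon. H7 starts on Si7 and ends on Si5, and the two silicon atoms end up joined. Si5 goes from two bonded neighbours to four. Each sulfur on Si5 carries a methyl group, Si7 carries a three-membered carbon ring, and neither of these groups changes a bond in the step.

How high is the saddle point that connects these structures? Which number carries the name of barrier once the kind of energy changes, and once the count begins somewhere else? Where does the step end?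

To fix a reference for all that comes, unless the sentence names something else, read every energy as electronic energy at ωB97M-V/def2-TZVP on geometries from B3LYP-D3(BJ)/def2-SVP in the gas phase and every barrier as measured from the separated molecules. The calculation gives a 13.5 kcal/mol barrier at ωB97M-V/def2-TZVP//B3LYP-D3(BJ)/def2-SVP in the gas phase, in electronic energy, above the separated molecules. The next term is zero-point energy, which yields a 13.6 kcal/mol barrier at ωB97M-V/def2-TZVP//B3LYP-D3(BJ)/def2-SVP in the gas phase, in electronic energy with zero-point energy, above the separated molecules. Passing to enthalpy, the same saddle point shows a 13.3 kcal/mol barrier at ωB97M-V/def2-TZVP//B3LYP-D3(BJ)/def2-SVP in the gas phase, in enthalpy, above the separated molecules. Free energy is the next kind, and here the saddle point carries a 25.3 kcal/mol barrier at ωB97M-V/def2-TZVP//B3LYP-D3(BJ)/def2-SVP in the gas phase, in free energy (harmonic, 1 atm), above the separated molecules. Treating the low modes after Grimme, the computed step arrives at a 26.6 kcal/mol barrier at ωB97M-V/def2-TZVP//B3LYP-D3(BJ)/def2-SVP in the gas phase, in free energy (low modes after Grimme, 1 atm), above the separated molecules.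

The standard state of a free energy is the reference at which each species is counted: a fixed pressure for a gas, a fixed concentration for a dissolved species. On the concentration reference the harmonic treatment carries a 23.4 kcal/mol barrier at ωB97M-V/def2-TZVP//B3LYP-D3(BJ)/def2-SVP in the gas phase, in free energy (harmonic, 1 M), above the separated molecules. With the low modes after Grimme, the same reference gives a 24.7 kcal/mol barrier at ωB97M-V/def2-TZVP//B3LYP-D3(BJ)/def2-SVP in the gas phase, in free energy (low modes after Grimme, 1 M), above the separated molecules.

All of these count from the separated molecules. Where else can the count begin? The reactant end of the path is a minimum of its own, the complex of the two partners, and the zero can be placed there. From that complex the step has a 17.4 kcal/mol barrier at ωB97M-V/def2-TZVP//B3LYP-D3(BJ)/def2-SVP in the gas phase, in electronic energy, above the complex of the two partners. In enthalpy it has a 16.0 kcal/mol barrier at ωB97M-V/def2-TZVP//B3LYP-D3(BJ)/def2-SVP in the gas phase, in enthalpy, above the complex of the two partners. Free energy from the same complex appears as an 18.8 kcal/mol barrier at ωB97M-V/def2-TZVP//B3LYP-D3(BJ)/def2-SVP in the gas phase, in free energy (harmonic, 1 atm), above the complex of the two partners, and on the concentration reference as an 18.8 kcal/mol barrier at ωB97M-V/def2-TZVP//B3LYP-D3(BJ)/def2-SVP in the gas phase, in free energy (harmonic, 1 M), above the complex of the two partners. With the low modes after Grimme, the same saddle point carries an 18.2 kcal/mol barrier at ωB97M-V/def2-TZVP//B3LYP-D3(BJ)/def2-SVP in the gas phase, in free energy (low modes after Grimme, 1 atm), above the complex of the two partners.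

How far apart do the two zeros lie at the geometry stage of the calculation? Counted from the complex of the two partners the barrier in electronic energy at B3LYP-D3(BJ)/def2-SVP in the gas phase is 6.1 kcal/mol higher than counted from the separated molecules. The depth of the complex is no sharp number here: in a double-zeta basis close partners borrow each other's basis functions, and that lowers both the complex and the transition state by a few kcal/mol against the separated molecules.

Where does the step lead? The path has a -24.5 kcal/mol reaction energy at B3LYP-D3(BJ)/def2-SVP in the gas phase, in electronic energy, between the minima at the two ends of the path. The step has a -25.5 kcal/mol reaction energy at ωB97M-V/def2-TZVP//B3LYP-D3(BJ)/def2-SVP in the gas phase, in electronic energy, between the minima at the two ends of the path.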